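`CC[C@@H:1](C(F)(F)F)[C:5](=O)[CH:9]=[N+:2]=[N-:6]>>CC[C@@H:1](C(F)(F)F)[CH:9]=[C:5]=O.[N:2]#[N:6]`

`CC[C@@H:1](C(C)(C)C)[C:5](=O)[CH:9]=[N+:2]=[N-:6]>>CC[C@@H:1](C(C)(C)C)[CH:9]=[C:5]=O.[N:2]#[N:6]`

As drawn, from left to right, either reaction is a Wolff rearrangement.

The single change between the two structures is the group on C1: the trifluoromethyl member carries a trifluoromethyl group there, the tert-butyl member a tert-butyl group. Each reactant is a diazo ketone. In both, C1 also bears one hydrogen and an ethyl group, and it is bonded to the carbonyl carbon C5. C5 holds the carbonyl oxygen and is joined to C9, a carbon with one hydrogen. C9 is bonded to N2 of the diazo unit, and N6 is its terminal nitrogen. In both reactions C1-C9 forms, C1-C5 breaks and C9-N2 breaks, so C1 ends up bonded to C9 in place of C5. C5-C9 rises to a double bond. The changed group stands directly on C1, a reacting atom at which one bond forms and one breaks, and it remains bonded to C1 from reactant to product. Each reaction gives two products. One is a ketene, in which C5 is doubly bonded to oxygen and to C9, and C9 carries C1 and one hydrogen. The other is dinitrogen, whose N2-N6 bond is drawn triple, against double in the reactant.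

The geometries come from B3LYP-D3(BJ)/def2-SVP for both levels; the barriers are told in electronic energy, in the gas phase; for either member a barrier is the height above the reactant at its lowest located minimum; at 1.0 kcal/mol or less a gap counts as too close to call.

At B3LYP-D3(BJ)/def2-SVP one finds a barrier of 44.4 kcal/mol for the trifluoromethyl member and of 42.6 kcal/mol for the tert-butyl member: the two lie 1.8 kcal/mol apart, and the tert-butyl member has the lower barrier.

The trifluoromethyl member comes to a barrier of 38.7 kcal/mol at B3LYP-D3(BJ)/def2-TZVP, the tert-butyl member to one of 37.4 kcal/mol, a gap of 1.3 kcal/mol with the tert-butyl member as the lower.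

Going from B3LYP-D3(BJ)/def2-SVP to B3LYP-D3(BJ)/def2-TZVP, the barrier of the trifluoromethyl member moves by -5.7 kcal/mol, that of the tert-butyl member by -5.2 kcal/mol; taken as the tert-butyl member's barrier less the trifluoromethyl member's, the gap is -1.8 kcal/mol at B3LYP-D3(BJ)/def2-SVP and -1.3 kcal/mol at B3LYP-D3(BJ)/def2-TZVP, a move of 0.5 kcal/mol.

Among 135 counted pairs that 108 reactions of the class form, the sizes of the moves have these medians: 5.9 kcal/mol for a barrier, 0.6 kcal/mol for a gap; for eight of ten gaps the move is 1.1 kcal/mol or less; among the 64 pairs with a called gap at B3LYP-D3(BJ)/def2-SVP the order is the same at B3LYP-D3(BJ)/def2-TZVP for 52, the other way round for none and too close to call for 12; this pair is among those counted.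

With a further pair of the class in view, the gap at B3LYP-D3(BJ)/def2-TZVP is estimated as the gap at B3LYP-D3(BJ)/def2-SVP, plus or minus 1.1 kcal/mol in eight cases of ten; against a gap's 0.6 kcal/mol, a barrier's own median move is 5.9 kcal/mol: twice as much or more; the 1.1 kcal/mol comes from the spread of the gaps' moves and holds nothing of the error of either level.

For this pair the gap's move is 0.5 kcal/mol: within the 1.1 kcal/mol of eight in ten; the tert-butyl member has the lower barrier at B3LYP-D3(BJ)/def2-SVP and at B3LYP-D3(BJ)/def2-TZVP alike: the order holds.

How often such an estimate holds was counted on some computed cases of the class; for further cases it may hold less often.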